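I start at the reactant end, with the drawing in front of me. The reaction as drawn is `[CH2:1]=[S+:9][O-:8].c1ccc([C:5]#[CH:6])nc1>>c1ccc([C:5]2=[CH:6][O:8][S:9][CH2:1]2)nc1`. One molecule is `[CH2:1]=[S+:9][O-:8]`. C1 is a methylene end, drawn double to S9. S9 bears the formal positive charge and carries O8, which bears the formal negative charge. So C1, S9 and O8 form a chain of three atoms. The other molecule is `c1ccc([C:5]#[CH:6])nc1`. Its six-membered ring holds one nitrogen. The ring carbon next to that nitrogen carries C5, and C5 is drawn triple to C6. C6 is the terminal carbon and keeps its hydrogen.

As drawn, from left to right, this step is a 1,3-dipolar cycloaddition of a sulfine (a thiocarbonyl oxide) to an alkyne.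

Now the other side of the arrow. The product is `c1ccc([C:5]2=[CH:6][O:8][S:9][CH2:1]2)nc1`. I read its ring atom by atom: C1, C5, C6, O8, S9, and back to C1. That is a ring of five atoms. Two bonds form: C1-C5 and O8-C6. C1-S9 drops to a single bond. C5-C6 is drawn double here. S9 stays bonded to both C1 and O8 in the drawing. The six-membered ring stands on C5 on both sides of the arrow. Each end of the chain goes to one end of C5-C6. C1 must reach C5, and O8 must reach C6.

I fix my terms for the walk along the path: energies are given in electronic energy at B3LYP-D3(BJ)/def2-SVP in the gas phase, unless something else is named, and a barrier is counted from the complex of the two partners, and by bond order is meant the Wiberg bond order in the IAO basis.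

I pick a point on the path and look at C1-C5 and O8-C6. At 25% of the stretch of the path in which the bonds change the electronic energy at B3LYP-D3(BJ)/def2-SVP in the gas phase is 16.5 kcal/mol above the complex of the two partners, with C1-C5 at 2.38 Å (bond order 0.18), O8-C6 at 2.29 Å (0.17).

Where does the transition state lie? The transition state lies at 38% of the stretch of the path in which the bonds change. How do I class it by the bond changes? Judged by how far the bond changes have come, the transition state is early. How high is it? The calculation gives an 18.7 kcal/mol barrier in electronic energy above the complex of the two partners at B3LYP-D3(BJ)/def2-SVP in the gas phase. Beside it stands a 25.8 kcal/mol barrier in electronic energy above the complex of the two partners at ωB97M-V/def2-TZVP//B3LYP-D3(BJ)/def2-SVP in the gas phase.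

The path has a single stage.

I look at C1-C5 and O8-C6 once more. At 96% of the stretch of the path in which the bonds change the electronic energy at B3LYP-D3(BJ)/def2-SVP in the gas phase is 42.3 kcal/mol below the complex of the two partners, with C1-C5 at 1.59 Å (bond order 0.97), O8-C6 at 1.48 Å (1.01). The point at 96% of that stretch is not the path's end: its energy stands 19.3 kcal/mol above the minimum at the product end of the path. For this step the calculation finds a -61.6 kcal/mol reaction energy in electronic energy between the minima at the two ends of the path at B3LYP-D3(BJ)/def2-SVP in the gas phase. The def2-SVP basis is too small for the bonds of oxidised sulfur. This step's reaction energy is better taken from ωB97M-V/def2-TZVP, which on the same geometries gives -50.3 kcal/mol.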